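In `C[N:4]([CH3:3])[CH2:8]C=O` the nitrogen N4 carries two methyl groups and one methylene group, and that methylene carbon, C8, is joined on its other side to an aldehyde group. The reacting methyl carbon is C3. It holds the hydrogen H3, while C8 holds the hydrogen H8. The labelled reaction is `C[N:4]([CH3:3])[CH2:8]C=O>>C[N+:4](=[CH2:3])[CH:8]=C[O-].[H][H]`. Two bonds to hydrogen are given up: C3-H3 breaks and C8-H8 breaks. The new bond H3-H8 forms, and dihydrogen leaves. What remains is `[CH2:3]=[N+:4](C)[CH:8]=C[O-]`, drawn with a positive formal charge on N4 and a negative formal charge on the oxygen atom. In the drawn product C3-N4 rises to a double bond, as does the bond from C8 to the former aldehyde carbon, while the carbon-oxygen bond drops to a single bond. The reacting atoms C3, N4, C8, H8 and H3 close a ring of five atoms at the transition state.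

From the structures alone the forecaster reasoned that H3 would leave C3 with the character of a hydride, pushed by the lone pair on nitrogen. It reasoned that H8 would leave C8 with the character of a proton, pulled by the carbonyl group. The forecaster argued that two strong bonds would be traded for one new bond and a charge-separated fragment, so the barrier was expected to be very large. The forecaster thought that the products would lie high above the reactant, so the transition state should look like them. The loosening at C3 was expected to run ahead of the union of the two hydrogens, which the forecaster thought would become real only once H8 had detached as well. The forecaster pictured a path over one saddle, and it expected no intermediate on the way.

Two conventions are needed for following the path. For the energies, energies are given in electronic energy at B3LYP-D3(BJ)/def2-SVP in the gas phase, unless something else is named, and a barrier is counted from the minimum at the reactant end of the path. For the bonds, by bond order is meant the Wiberg bond order in the IAO basis, by charge the IAO charge.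

The thing to look at on the climb is the distance between the two hydrogens, set against the two bonds that still hold them to carbon. The calculation gives the following position: at 26% of the stretch of the path in which the bonds change the electronic energy at B3LYP-D3(BJ)/def2-SVP in the gas phase is 50.7 kcal/mol above the minimum at the reactant end of the path, with H3-H8 at 1.23 Å (bond order 0.23), C3-H3 at 1.37 Å (0.70), C8-H8 at 1.51 Å (0.59).

Where is the top of the path? According to the calculation, the transition state comes at 46% of the stretch of the path in which the bonds change. The same three bonds are then worth inspecting just past that place, where at 49% of the stretch of the path in which the bonds change the electronic energy at B3LYP-D3(BJ)/def2-SVP in the gas phase is 59.6 kcal/mol above the minimum at the reactant end of the path, with H3-H8 at 0.92 Å (bond order 0.61), C3-H3 at 1.63 Å (0.34), C8-H8 at 1.77 Å (0.27).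

How high is the climb? The calculation gives a 59.7 kcal/mol barrier in electronic energy above the minimum at the reactant end of the path at B3LYP-D3(BJ)/def2-SVP in the gas phase. On the same geometries the second method yields a 67.7 kcal/mol barrier in electronic energy above the minimum at the reactant end of the path at ωB97M-V/def2-TZVP//B3LYP-D3(BJ)/def2-SVP in the gas phase. On the height, the blind forecast of 80.0 kcal/mol for the barrier in electronic energy above the minimum at the reactant end of the path at B3LYP-D3(BJ)/def2-SVP in the gas phase came out 20.3 kcal/mol too high.

Where does the saddle stand in terms of the bond changes? On that question, the blind forecast that the transition state would be late holds: judged by how far the bond changes have come, the transition state is late.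

Do the breaking bond at C3 and the new bond between the hydrogens change one after the other? The calculation finds that C3-H3 is half changed at 39% of the stretch of the path in which the bonds change, and that H3-H8 is half changed at 41% of that stretch. At the saddle itself, C3-H3 and H3-H8 are about equally far along at the transition state. On the sequence, the blind forecast that C3-H3 would change before H3-H8 along the path stays open: the calculation does not settle it.

There remains the course of the path as a whole: the forecast that the path would run in one stage holds: along the path the bonds change in one stage.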